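Look at the drawing of `CC(=O)c1ccc([C:9]2=[C:7](C#N)[C@@H:4]3[CH:5]=[CH:2][C@H:8]2O3)cc1` and start with the carbons that carry something. C9 bears the acetylphenyl ring, C7 beside it bears the cyano group, and a double bond joins the two. Across the molecule stands another two-carbon bridge, C2 and C5, also joined by a double bond, with only hydrogens on it. Both bridges end at the same two carbons, C4 and C8, and an oxygen links these as the third bridge. C4 is bonded to C7 and C5, and C8 to C9 and C2.

A synthetic chemist sees two ways to take this apart. Along one path, C4-C7 and C8-C9 break: the bridge bearing both groups leaves as the alkyne `CC(=O)c1ccc(C#CC#N)cc1`, and the rest closes up to furan, `[cH:2]1[cH:5][cH:4]o[cH:8]1`. Along the other path, C4-C5 and C8-C2 break: the bare bridge leaves as acetylene, `C#C`, and the rest becomes the substituted furan `CC(=O)c1ccc(-c2cocc2C#N)cc1`, with both groups still on it. The oxygen stays with the remaining ring either way.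

The forecaster reasoned that the pi system growing on C7 and C9 would be conjugated with the cyano group and the aryl ring. The forecaster argued that this fragment would stabilise its transition state through charge transfer. The forecaster thought that nascent acetylene would have no substituent to accept or donate electron density, and that the cyano and aryl groups would give only indirect help from the furan side. That transition state should look like a plain furan and acetylene cycloreversion. The forecaster expected that the bridge bearing both groups would have the lower barrier, and it guessed at the size of the gap.

Barriers are counted from the reactant at its lowest located minimum; unless something else is named they are given in electronic energy, in the gas phase, at ωB97M-V/def2-TZVP//B3LYP-D3(BJ)/def2-SVP. Turning to the two barriers, the blind forecast that the loss of more substituted bridge path would have the lower barrier holds: the barrier in electronic energy above the reactant at its lowest located minimum at ωB97M-V/def2-TZVP//B3LYP-D3(BJ)/def2-SVP in the gas phase on the loss of less substituted bridge path, 43.5 kcal/mol, is higher than that on the loss of more substituted bridge path, 39.7 kcal/mol. The blind forecast of 5.0 kcal/mol for the gap by which the loss of more substituted bridge path would lie below the other, both barriers taken in electronic energy above the reactant at its lowest located minimum at ωB97M-V/def2-TZVP//B3LYP-D3(BJ)/def2-SVP in the gas phase, came out 1.2 kcal/mol too large, which counts as a hit.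

The loss of more substituted bridge path is favoured over the loss of less substituted bridge path, of the paths computed. In numbers, the barrier in electronic energy above the reactant at its lowest located minimum at ωB97M-V/def2-TZVP//B3LYP-D3(BJ)/def2-SVP in the gas phase of the loss of less substituted bridge path lies 3.8 kcal/mol above that of the loss of more substituted bridge path.

Now to the transition states themselves, and to how each pair of bonds is coming apart. Bond orders are Wiberg bond orders in the IAO basis and charges are IAO charges, at B3LYP-D3(BJ)/def2-SVP. The transition state is late in both paths. The two paths are about the same in the mean share of their change in bond order that the two breaking bonds have made, the charge on C4 and the charge on C8, all at the transition state.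

How evenly does each pair of breaking bonds go? The synchronicity at the transition state of the loss of less substituted bridge path, 0.98, is larger than that at the transition state of the loss of more substituted bridge path, 0.89. On the path that sends off acetylene, C8-C2 and C4-C5 are about equally far along at the transition state of the loss of less substituted bridge path.

The carbons that leave come next. The two alkyne carbons carry a charge of -0.01 e on C9 at the transition state of the loss of more substituted bridge path and a charge of -0.12 e on C7. The two acetylene carbons carry a charge of -0.21 e on C2 at the transition state of the loss of less substituted bridge path and a charge of -0.21 e on C5.

The separated products give one further comparison. The reaction energy in electronic energy between the separate, relaxed molecules of the two sides at ωB97M-V/def2-TZVP//B3LYP-D3(BJ)/def2-SVP in the gas phase on the loss of less substituted bridge path, 19.2 kcal/mol, is higher than that on the loss of more substituted bridge path, 18.1 kcal/mol.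

How much does the gap depend on the method? The barrier in electronic energy above the reactant at its lowest located minimum at B3LYP-D3(BJ)/def2-SVP in the gas phase on the loss of less substituted bridge path, 39.9 kcal/mol, is higher than that on the loss of more substituted bridge path, 32.8 kcal/mol.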